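What can be read off the structures before any number is asked for? In the methyl member, `C[C:7](=O)[N:9](C)C[C:1](C)=[O:2]`, the nitrogen N9 carries the acyl carbon C7 and is joined through a methylene group to the ketone carbon C1, which is double-bonded to O2. The amino member, `C[C:1](C[N:9](C)[C:7](N)=O)=[O:2]`, is built the same way. The one change sits on C7 itself: a methyl group in one reactant, an amino group in the other. C7 is an atom that takes part in two of the changing bonds. N9-C1 forms and closes a three-membered ring, C7-O2 forms, N9-C7 breaks, and the reacting atoms make a ring of four atoms at the transition state.

What would one make of the change without a calculation? The forecaster reasoned that a second nitrogen on C7 would compete with N9 for donation into the carbonyl group. It thought that the lone pair on N9 would then be more available for the attack on C1, and that N9-C7 would already be weaker in the reactant. The forecaster argued that the extra heteroatom would also stabilise the migrating carbon at the transition state. It expected the methyl group to offer none of this. It expected the gap to stay moderate, since ring closure would be common to both.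

How are the energies counted? Here energies are given in electronic energy at ωB97M-V/def2-TZVP//B3LYP-D3(BJ)/def2-SVP in the gas phase, unless something else is named, and a barrier is counted from the minimum at the reactant end of the path. On the order of the two barriers: the blind forecast that the amino member would have the lower barrier does not hold: the barrier in electronic energy above the minimum at the reactant end of the path at ωB97M-V/def2-TZVP//B3LYP-D3(BJ)/def2-SVP in the gas phase for the methyl member, 59.1 kcal/mol, is lower than that for the amino member, 61.3 kcal/mol. On the size of the gap: the blind forecast of 3.0 kcal/mol for the gap by which the amino member would lie below the other, both barriers taken in electronic energy above the minimum at the reactant end of the path at ωB97M-V/def2-TZVP//B3LYP-D3(BJ)/def2-SVP in the gas phase, came out 5.2 kcal/mol too large.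

What does each saddle point look like? The group stands on C7, yet the bond to ask about next is N9-C1. The calculation gives that N9-C1 at the transition state of the methyl member, 1.56 Å, is longer than that bond at the transition state of the amino member, 1.52 Å. For the remaining quantities, the two members are about the same in the C7-O2 distance, the N9-C7 distance, the share of its change in bond order that N9-C1 has made, the share of its change in bond order that C7-O2 has made and the share of its change in bond order that N9-C7 has made, all at the transition state.

How far has each bond come? For this question bond orders are Wiberg bond orders in the IAO basis, at B3LYP-D3(BJ)/def2-SVP. In the methyl case at the transition state of the methyl member, N9-C1 is further along than C7-O2, and N9-C1 is further along than N9-C7 at the transition state of the methyl member. In the amino case at the transition state of the amino member, C7-O2 is less advanced than N9-C1, and at the transition state of the amino member, N9-C7 and C7-O2 are about equally far along. As for its place on the path, the transition state is central in both members.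

Where does the step end? The calculation gives that the reaction energy in electronic energy between the minima at the two ends of the path at ωB97M-V/def2-TZVP//B3LYP-D3(BJ)/def2-SVP in the gas phase for the methyl member, 22.0 kcal/mol, and that for the amino member, 21.3 kcal/mol, are about the same. That leaves the effect of the one change, from one member to the other: the barrier in electronic energy above the minimum at the reactant end of the path at ωB97M-V/def2-TZVP//B3LYP-D3(BJ)/def2-SVP in the gas phase of the amino member lies 2.2 kcal/mol above that of the methyl member.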